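The bonds to name in `O=[S@:3]1[O:7][CH2:2][CH:4]=[CH:5][C@H:6]1c1ccc(Cl)cc1>>O=[S:3]=[O:7].Clc1ccc(/[CH:6]=[CH:5]/[CH:4]=[CH2:2])cc1` are C6-S3 and C2-O7, and both break. The step drawn here, read from left to right, is a retro-hetero-Diels-Alder loss of sulfur dioxide from a sultine to a diene. On the left stands one molecule, the sultine, a six-membered ring running S3, O7, C2, C4, C5, C6 and back to S3. S3 carries an oxygen outside the ring, besides its ring bonds to O7 and C6, and it is drawn as a stereocentre. C2 is a methylene group joined to O7 and C4. C4 and C5 each carry one hydrogen and share the ring's double bond. C6 is the second stereocentre: it carries one hydrogen and a para-chlorophenyl group. On the right stand two separate molecules. One is sulfur dioxide, made of S3, O7 and the oxygen that S3 carried outside the ring. The other is the diene, an open chain of four carbons, C2, C4, C5, C6, with a methylene end at C2 and the para-chlorophenyl group at C6. C6-C5 rises to a double bond, drawn trans, and C4-C2 rises to a double bond. C5-C4 drops to a single bond. O7-S3 rises to a double bond. The product side holds no bond between atoms that were apart on the left. One set of geometries, optimised at B3LYP-D3(BJ)/def2-SVP, serves both levels; the energies are electronic, in the gas phase; reaction energies are differences between the separate, relaxed molecules of the two sides. This step's reaction energy reads 7.9 kcal/mol at M06-2X/def2-TZVP and 6.4 kcal/mol at ωB97M-V/def2-TZVP, a shift of -1.5 kcal/mol. For this class (326 counted steps), the shift has a median of -2.0 kcal/mol, eight of ten from -2.5 kcal/mol to -1.1 kcal/mol; this step, one of those counted, lies inside that span. With a further step of this class in hand, take 2.0 kcal/mol off its reaction energy at M06-2X/def2-TZVP to estimate the one at ωB97M-V/def2-TZVP, give or take 0.9 kcal/mol, as far as that span reaches from the median; such a margin covers the move from one level to the other and says nothing of the error left at the second. Worked on this step, 7.9 kcal/mol less 2.0 kcal/mol makes 5.9 kcal/mol; the calculation at ωB97M-V/def2-TZVP has 6.4 kcal/mol, a gap of 0.5 kcal/mol, inside the margin.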